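Start with what sits on the reacting atoms. In the ylide `C/[N+:5]([CH2-:8])=[CH:2]/C#N` the nitrogen N5 carries a methyl group and a formal positive charge, C8 is a bare methylene end with the formal negative charge, and C2 bears one hydrogen and the cyano group. In the alkene `C[C:4](C)=[CH2:6]` C4 carries two methyl groups and C6 is an open methylene end. C2-C6 forms and C8-C4 forms in the same step, and the product `C[N:5]1[CH2:8][C:4](C)(C)[CH2:6][C@@H:2]1C#N` is a five-membered ring with the two methyl groups next to the carbon that was C8.

How high should the climb be? The forecaster reasoned that the cyano group spreads out the negative charge of the ylide and should make it less eager to react. It thought such an ylide would want a partner short of electrons, whereas the two methyl groups would make this alkene the opposite. The approach of the methylene end to the carbon with two methyl groups was expected to add to the cost. Against that, the forecaster argued that a charge-separated partner of high energy should add to an alkene without much of a climb. For the energy of reaction, the forecaster reasoned that two new carbon-carbon single bonds would replace one pi bond and the pi system of the ylide, and that the charge separation would be quenched. It expected the lost cyano conjugation and the ring to take back part of the gain.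

Before any energy, the convention: the level is ωB97M-V/def2-TZVP//B3LYP-D3(BJ)/def2-SVP in the gas phase and the energies are given in electronic energy, unless something else is named; a barrier is counted from the separated molecules. For the saddle point the calculation finds a 6.1 kcal/mol barrier in electronic energy above the separated molecules at ωB97M-V/def2-TZVP//B3LYP-D3(BJ)/def2-SVP in the gas phase. On that number, the blind forecast of 15.0 kcal/mol for the barrier in electronic energy above the separated molecules at ωB97M-V/def2-TZVP//B3LYP-D3(BJ)/def2-SVP in the gas phase came out 8.9 kcal/mol too high. Ring closure comes with a reaction energy in electronic energy between the separate, relaxed molecules of the two sides at ωB97M-V/def2-TZVP//B3LYP-D3(BJ)/def2-SVP in the gas phase that comes to -61.8 kcal/mol. The blind forecast of -47.0 kcal/mol for the reaction energy in electronic energy between the separate, relaxed molecules of the two sides at ωB97M-V/def2-TZVP//B3LYP-D3(BJ)/def2-SVP in the gas phase came out 14.8 kcal/mol too high.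

Now the same saddle point in other kinds of energy. With the vibrational ground level counted in, it becomes an 8.0 kcal/mol barrier in electronic energy with zero-point energy above the separated molecules at ωB97M-V/def2-TZVP//B3LYP-D3(BJ)/def2-SVP in the gas phase. The enthalpy of activation is the difference in heat content between the saddle point and the starting point, thermal energy included. Here that is a 7.1 kcal/mol barrier in enthalpy above the separated molecules at ωB97M-V/def2-TZVP//B3LYP-D3(BJ)/def2-SVP in the gas phase. The next kind is a 21.3 kcal/mol barrier in free energy (harmonic, 1 atm) above the separated molecules at ωB97M-V/def2-TZVP//B3LYP-D3(BJ)/def2-SVP in the gas phase. Treating the soft vibrations after Grimme leaves a 21.2 kcal/mol barrier in free energy (low modes after Grimme, 1 atm) above the separated molecules at ωB97M-V/def2-TZVP//B3LYP-D3(BJ)/def2-SVP in the gas phase. Changing the standard state as well leads to a 19.3 kcal/mol barrier in free energy (low modes after Grimme, 1 M) above the separated molecules at ωB97M-V/def2-TZVP//B3LYP-D3(BJ)/def2-SVP in the gas phase.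

Then the starting point of the count. The two partners form a complex on the way in, and from there the calculation has a 10.8 kcal/mol barrier in electronic energy above the complex of the two partners at ωB97M-V/def2-TZVP//B3LYP-D3(BJ)/def2-SVP in the gas phase. From the same complex there is also a 14.9 kcal/mol barrier in free energy (harmonic, 1 atm) above the complex of the two partners at ωB97M-V/def2-TZVP//B3LYP-D3(BJ)/def2-SVP in the gas phase.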